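What could the forecaster see? Only the drawn structures, the list of bonds that change, and the method to be used. It saw no energy, no length, no bond order. I start from the same place.

I look at the molecules. Partner A is `[CH2:4]=[CH:3][CH:1]=[CH2:7]`, which bears C1, C3, C4 and C7, and partner B is `[CH2:8]=[C:5](C)S(C)(=O)=O`, which bears C5 and C8. Partner A is a chain of four carbons with two double bonds as drawn. In partner B, C8 is a bare methylene end. C5 carries a methyl group and a methylsulfonyl group. Two bonds form: C4-C8 and C7-C5. That closes a six-membered ring in the product, `C[C@:5]1(S(C)(=O)=O)[CH2:7][CH:1]=[CH:3][CH2:4][CH2:8]1`, and C5 ends up with four carbon or sulfur neighbours. I commit to that much and move on.

Now the forecast. The forecaster reasoned that the sulfonyl group pulls electrons and should speed the addition. It thought that the unsubstituted four-carbon chain would give only a little push of its own. The methyl group on C5 was expected to cost energy, since a fully substituted carbon would have to be made there. From these opposing effects the forecaster concluded where the barrier should sit. On the lengths, the forecaster argued that the empty orbital would weigh heavier on C8 and that C8 would be the easier end to reach. It expected C4-C8 to be the tighter contact and C7-C5 the more open one. On the look of the transition state, the forecaster assumed only some release of energy and only some activation. It would then be central.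

Now I turn to the calculation. Geometry comes before energy. The reacting atoms form a ring of six atoms at the saddle point, in the exo arrangement, and along the path the bonds change in one stage. I take the methylene end. The optimised saddle point has C4-C8 measuring 2.17 Å at the transition state. The forecast of 2.14 Å for C4-C8 was 0.03 Å too short, which counts as a hit. Then the substituted end. There I find C7-C5 measuring 2.41 Å. For this second contact, the forecast of 2.43 Å for C7-C5 was 0.02 Å too long, which counts as a hit.

Next question: how high is the climb? I need a convention. Here it is: unless something else is named, an energy here is an electronic energy at ωB97M-V/def2-TZVP on geometries from B3LYP-D3(BJ)/def2-SVP in the gas phase, and a barrier is counted from the separated molecules. On the geometry method itself the calculation gives a barrier of 9.3 kcal/mol in electronic energy above the separated molecules at B3LYP-D3(BJ)/def2-SVP in the gas phase. I can split that value. Bending the chain takes 17.7 kcal/mol of electronic energy to distort partner A into its transition-state shape at B3LYP-D3(BJ)/def2-SVP in the gas phase. Bending the sulfone takes 12.7 kcal/mol of electronic energy to distort partner B into its transition-state shape at B3LYP-D3(BJ)/def2-SVP in the gas phase. Against these stands an electronic interaction energy of -21.0 kcal/mol between the two distorted partners at the transition state at B3LYP-D3(BJ)/def2-SVP in the gas phase. With the energy refined, the saddle point stands at a barrier of 17.6 kcal/mol in electronic energy above the separated molecules at ωB97M-V/def2-TZVP//B3LYP-D3(BJ)/def2-SVP in the gas phase. The blind forecast of 21.5 kcal/mol for the barrier in electronic energy above the separated molecules at ωB97M-V/def2-TZVP//B3LYP-D3(BJ)/def2-SVP in the gas phase was 3.9 kcal/mol too high.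

What lies on the far side? The product side comes out with a reaction energy of -48.9 kcal/mol in electronic energy between the separate, relaxed molecules of the two sides at ωB97M-V/def2-TZVP//B3LYP-D3(BJ)/def2-SVP in the gas phase.

One question is left: how far along are the bonds at the saddle point? I fix the terms: the charges are IAO charges and the bond orders are of Wiberg's kind, in the IAO basis, at B3LYP-D3(BJ)/def2-SVP. At the methylene end, C4-C8 stands at 39% of its change in bond order at the transition state. At the other end, C7-C5 stands at 29% of its change in bond order. Across the pair, the two forming bonds have made 34% of their change in bond order on average. As to where that puts the saddle point on the path, the blind forecast that the transition state would be central does not hold: the transition state is early.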